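A: On seeing the structures, the forecaster thought of a four-membered ring that would open by heterolysis. The reactant is `C=[C:8]1[CH-:9][C@@H:3](C)[N@+:4]1(C)N`. The ring holds N4, C3, C9 and C8, with a formal positive charge on N4 and a formal negative charge on C9. An exocyclic methylene group hangs on C8, and C3 bears a methyl group.

B: And the product?

A: The open chain `C=[C:8](/[CH:9]=[CH:3]/C)[N:4](C)N`. N4-C3 breaks, and C9-C3 rises to a double bond. Both formal charges are gone in the drawn product, and N4 stays attached to C8.

B: How did the forecaster get from there to a barrier?

A: The forecaster reasoned that the opening would only cancel charges that already exist. It expected the ring to give up energy as soon as the breaking bond lengthened. The forecaster argued that the methyl group on the carbon end would support partial positive character there. It also thought that the departing nitrogen should leave readily, since its freed lone pair would join the new diene.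

B: Anything on the other side of the balance?

A: Two things. The forecaster held that the delocalised anion would lose its spread at the start. It expected that the orbital on the carbanion would have to turn toward the neighbouring carbon during the opening.

B: What about the position of the transition state?

A: The forecaster reasoned that the helping effects should come at the start of the stretch. It thought that the new pi bond would nevertheless have to be partly formed at the top, so it guessed a central transition state. The breaking bond was expected to be stretched accordingly.

B: Then geometry. How long is the breaking bond?

A: The calculation gives an N4-C3 distance of 1.56 Å at the reactant end of the path and an N4-C3 distance of 1.84 Å at the transition state. The saddle point has a single imaginary frequency of 441i cm-1, and the path has a single stage.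

B: How do the bond orders look there? State the convention.

A: For these quantities, the bond orders are of Wiberg's kind, in the IAO basis and the charges are IAO charges, at B3LYP-D3(BJ)/def2-SVP. The calculation finds N4-C3 with a bond order of 0.59 at the transition state, alongside C9-C3 with a bond order of 1.24 and C8-C9 with a bond order of 1.32. On the breaking bond, N4-C3 has covered 33% of the way to its product bond order.

B: And the charge on the nitrogen?

A: The calculation puts 0.13 e on N4 at the reactant end of the path and 0.05 e on N4 at the transition state. For the carbon partner it gives 0.04 e on C3 at the reactant end of the path and 0.05 e on C3 at the transition state.

B: Now the energies. Under which convention?

A: Throughout, energies are given in electronic energy at M06-2X/def2-TZVP//B3LYP-D3(BJ)/def2-SVP in the gas phase, unless something else is named, and a barrier is counted from the minimum at the reactant end of the path. The calculation gives a 9.7 kcal/mol barrier in electronic energy above the minimum at the reactant end of the path at M06-2X/def2-TZVP//B3LYP-D3(BJ)/def2-SVP in the gas phase.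

B: What lies at the other end of the path?

A: The calculation gives a reaction energy of -50.5 kcal/mol in electronic energy between the minima at the two ends of the path at M06-2X/def2-TZVP//B3LYP-D3(BJ)/def2-SVP in the gas phase.

B: Then the guesses, one by one. What of the height?

A: On the height, the blind forecast of 13.0 kcal/mol for the barrier in electronic energy above the minimum at the reactant end of the path at M06-2X/def2-TZVP//B3LYP-D3(BJ)/def2-SVP in the gas phase came out 3.3 kcal/mol too high.

B: The stretch of the bond?

A: On the length, the blind forecast of 2.05 Å for N4-C3 at the transition state came out 0.21 Å too long.

B: And where the top sits along the path?

A: On that point, the blind forecast that the transition state would be central does not hold: this is an early transition state.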